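How far apart do two kinds of calculation put the barrier of the step `C[C:9](=O)[OH:1].C=[C:2]=[C:4](C)C>>C=[C:2]([OH:1])[C:4](C)(C)[C:9](C)=O`, and what of that carries over to a next step of its kind?

A carbon-carbon bond forms, a carbon-oxygen bond forms, a carbon-oxygen bond breaks and a carbon-carbon double bond becomes a single bond: this step and the other members of its class, steps that start from two molecules, taken from a public data set and computed anew, share this pattern of bonds. In the steps of one class the same bonds change and the same ones share an atom; the members have at most 10 non-hydrogen atoms.

C9-C4 and O1-C2 are the bonds to make, C9-O1 is the bond to break, and C4-C2 drops to a single bond. Two molecules enter the step. One is acetic acid, whose carboxyl carbon C9 bears a methyl group, a carbonyl oxygen and the hydroxyl oxygen O1, and O1 carries the acid's hydrogen. The other is an allene. Its central carbon C2 has one double bond to a terminal methylene and another to C4, and C4 bears two methyl groups. C2 and C4 are the two neighbouring carbons of the allene that take up the pieces of the acid: C2 receives the hydroxyl oxygen, C4 receives the carboxyl carbon. At the saddle point the reacting atoms C9, O1, C2 and C4 form a ring of four atoms. The product is an enol and a ketone in one molecule: C2 now bears the hydroxyl group O1, C9 is a ketone carbon, and C4 now has four carbon neighbours, its two methyl groups, C2 and C9.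

Both barriers are electronic energies in the gas phase, counted from the separated molecules, on geometries from B3LYP-D3(BJ)/def2-SVP. This step's barrier reads 59.4 kcal/mol at M06-2X/def2-TZVP and 57.3 kcal/mol at ωB97M-V/def2-TZVP, a move by -2.1 kcal/mol. Among the 179 steps of its class computed alike the median move is -2.8 kcal/mol; between -4.1 kcal/mol and -1.7 kcal/mol lie eight of ten: this step lies inside that span. What carries over to a next step computed alike is the barrier at M06-2X/def2-TZVP plus the class's median, with an allowance of 1.3 kcal/mol, as an estimate of the barrier at ωB97M-V/def2-TZVP: it held in eight of ten or more of these steps. Taken as it is, this step's barrier at M06-2X/def2-TZVP misses the one at ωB97M-V/def2-TZVP by 2.1 kcal/mol; once the median is added the distance is 0.7 kcal/mol (the sum: 56.6 kcal/mol): within the allowance. The 179 steps counted include this step.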